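`C[Si](C)(C)[C@H:4]1[C:9](=O)[CH:8]=[C:3]1C(F)(F)F`

What does swapping the group on C4 of this four-membered ring ketone do to its ring opening?

Begin with the single change: the group on C4 differs, and everything else stays as it is. The trimethylsilyl member is `C[Si](C)(C)[C@H:4]1[C:9](=O)[CH:8]=[C:3]1C(F)(F)F` and the 3-furyl member is `O=[C:9]1[CH:8]=[C:3](C(F)(F)F)[C@@H:4]1c1ccoc1`. Both carry a trifluoromethyl group on C3, and both have the carbonyl carbon, C9, in the ring.

Now read the step, written out for the 3-furyl member: `O=[C:9]1[CH:8]=[C:3](C(F)(F)F)[C@@H:4]1c1ccoc1>>O=[C:9]=[CH:8]/[C:3](C(F)(F)F)=[CH:4]\c1ccoc1`. C9-C4 breaks and the ring opens. C9-C8 rises to a double bond, C3-C4 rises to a double bond, and C8-C3 drops to a single bond. The changed group sits directly on C4, an atom that loses a bond.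

A few questions open up from this. How high is the barrier in each member? What charge sits at each end of the breaking bond at the transition state? Where does each step end?

Take the barrier to begin with. What follows is electronic energy at ωB97M-V/def2-TZVP on geometries from B3LYP-D3(BJ)/def2-SVP in the gas phase wherever nothing else is named, with each barrier counted from the minimum at the reactant end of the path. On that footing, going from the trimethylsilyl member to the 3-furyl member raises the barrier in electronic energy above the minimum at the reactant end of the path at ωB97M-V/def2-TZVP//B3LYP-D3(BJ)/def2-SVP in the gas phase by 4.8 kcal/mol, from 24.9 kcal/mol to 29.7 kcal/mol.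

Now look at each transition state in turn. As for where it stands on the path, the transition state is central in both members. One bond breaks as drawn, C9-C4, and its two ends are the atoms to ask about. By bond order is meant the Wiberg bond order in the IAO basis, by charge the IAO charge, at B3LYP-D3(BJ)/def2-SVP. Start at C4, the atom with the changed group: the charge on C4 at the transition state of the 3-furyl member, -0.21 e, is more positive than that at the transition state of the trimethylsilyl member, -0.50 e. And what of C9, the carbonyl end of the same bond? The charge on C9 at the transition state of the trimethylsilyl member, 0.41 e, and that at the transition state of the 3-furyl member, 0.41 e, are about the same.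

Where does each step end? For the open-chain products, the reaction energy in electronic energy between the minima at the two ends of the path at ωB97M-V/def2-TZVP//B3LYP-D3(BJ)/def2-SVP in the gas phase for the trimethylsilyl member, -1.5 kcal/mol, is higher than that for the 3-furyl member, -6.1 kcal/mol.

How do the two barriers look with the method behind the geometries? The trimethylsilyl member has a barrier of 22.8 kcal/mol in electronic energy above the minimum at the reactant end of the path at B3LYP-D3(BJ)/def2-SVP in the gas phase for the trimethylsilyl member. The 3-furyl member has a barrier of 25.7 kcal/mol in electronic energy above the minimum at the reactant end of the path at B3LYP-D3(BJ)/def2-SVP in the gas phase for the 3-furyl member.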